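`Clc1cccc([C:5]#[N+:4][O-:3])c1.C[C:6](C)=[CH2:8]`

Look at the ring of five atoms in which everything happens: O3, N4 and C5 from one molecule, C6 and C8 from the other. You have `Clc1cccc([C:5]#[N+:4][O-:3])c1`, where C5 carries the chlorophenyl ring and O3 bears the formal negative charge, and you have `C[C:6](C)=[CH2:8]`, where C6 holds both methyl groups and C8 is the methylene end. C5-C6 forms and O3-C8 forms. The triple bond C5-N4 drops to a double bond, and C6-C8 drops to a single bond. What comes out is `C[C:6]1(C)[C:5](c2cccc(Cl)c2)=[N:4][O:3][CH2:8]1`, with the two methyl groups next to the carbon that carries the aryl group.

Now you ask me for the barrier. Which barrier? In which kind of energy, and counted from where? Let us fix a convention: the level is ωB97M-V/def2-TZVP//B3LYP-D3(BJ)/def2-SVP in the gas phase and the energies are given in electronic energy, unless something else is named; a barrier is counted from the separated molecules.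

With that settled, the saddle point has a barrier in electronic energy above the separated molecules at ωB97M-V/def2-TZVP//B3LYP-D3(BJ)/def2-SVP in the gas phase that comes to 17.2 kcal/mol.

What does zero-point energy do to it? The computed answer is a barrier in electronic energy with zero-point energy above the separated molecules at ωB97M-V/def2-TZVP//B3LYP-D3(BJ)/def2-SVP in the gas phase that comes to 18.2 kcal/mol. Next in line is the enthalpy, and the calculation finds a barrier in enthalpy above the separated molecules at ωB97M-V/def2-TZVP//B3LYP-D3(BJ)/def2-SVP in the gas phase that comes to 17.7 kcal/mol.

Then you step to free energy. Here you meet a barrier in free energy (harmonic, 1 atm) above the separated molecules at ωB97M-V/def2-TZVP//B3LYP-D3(BJ)/def2-SVP in the gas phase that comes to 30.5 kcal/mol. On the geometry level itself, going from electronic energy to free energy (harmonic, 1 atm) at B3LYP-D3(BJ)/def2-SVP in the gas phase raises the barrier, counted from the separated molecules, by 13.3 kcal/mol.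

How are the low modes treated? Change that treatment and you read a barrier in free energy (low modes after Grimme, 1 atm) above the separated molecules at ωB97M-V/def2-TZVP//B3LYP-D3(BJ)/def2-SVP in the gas phase that comes to 31.3 kcal/mol.

One choice remains within this family, the standard state. The standard state of a free energy for dissolved species is the reference concentration at which every species is taken, conventionally one mole per litre in place of the pressure reference used for gases. With that reference the same saddle point shows a barrier in free energy (low modes after Grimme, 1 M) above the separated molecules at ωB97M-V/def2-TZVP//B3LYP-D3(BJ)/def2-SVP in the gas phase that comes to 29.4 kcal/mol.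

So much for the kind of energy. From where do you count? Do you start with the two molecules apart, or with the pair that they form on meeting? Take the complex as your zero, go back to the kind of energy we started with, and you obtain a barrier in electronic energy above the complex of the two partners at ωB97M-V/def2-TZVP//B3LYP-D3(BJ)/def2-SVP in the gas phase that comes to 22.7 kcal/mol. Does the free energy from this second zero look different too? The calculation yields a barrier in free energy (low modes after Grimme, 1 atm) above the complex of the two partners at ωB97M-V/def2-TZVP//B3LYP-D3(BJ)/def2-SVP in the gas phase that comes to 24.0 kcal/mol.

How wide apart do the two zeros lie on the level of the geometry? There, counted from the complex of the two partners the barrier in electronic energy at B3LYP-D3(BJ)/def2-SVP in the gas phase is 8.0 kcal/mol higher than counted from the separated molecules. Keep basis-set superposition in mind: with a double-zeta basis, partners that sit close use each other's basis functions, so the complex and the saddle point both come out a few kcal/mol too low relative to the separated molecules.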